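Start with what sits on the reacting atoms in `C/[CH:6]=[S+:9]/[O-:1].O=C(c1ccco1)[CH:5]=[CH2:3]>>C[C@H:6]1[S:9][O:1][C@H:5](C(=O)c2ccco2)[CH2:3]1`. In the left-hand partner, C6 carries a methyl group and one hydrogen and is double-bonded to S9. S9 carries O1 through a single bond, and the drawing puts a formal plus on S9 and a formal minus on O1. In the other partner, C3 is a methylene end with two hydrogens and nothing else, double-bonded to C5. C5 has one hydrogen and bears the carbonyl group directly, and the carbonyl carbon in turn carries a furan ring, joined through the ring carbon next to the furan oxygen. So one reacting carbon has a methyl group, one has the carbonyl group, and one has hydrogens alone.

Which bonds must change? Go round the product atom by atom: its ring runs C6, S9, O1, C5, C3 and back to C6. The methyl-bearing carbon has joined the methylene end, and the oxygen has joined the carbon that bears the carbonyl group. So C6-C3 forms and O1-C5 forms, both in the same step, which makes two new bonds. C6-S9 drops to a single bond, and C3-C5 drops to a single bond. The formal plus and minus are gone from the product as drawn, and C6 and C5 are now stereocentres. The carbonyl group and the furan ring stand as drawn on both sides.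

At the transition state the reacting atoms form a ring of five atoms, and the arrangement is exo, with the carbonyl group s-cis to the reacting C3-C5 double bond. How high does that saddle point stand?

No structure was relaxed in a solvent: each number there rests on single points at the gas-phase geometries and is set against the gas phase; energies are electronic, at B3LYP-D3(BJ)/def2-SVP, the barrier counted from the complex of the two partners; 0.5 kcal/mol or less counts as about the same. For this exo transition state the calculation finds a barrier of 13.1 kcal/mol in the gas phase. The atoms of its reacting ring are C6, S9, O1, C5 and C3. In acetonitrile the conductor-like model lowers the barrier by 0.3 kcal/mol and SMD lowers it by 1.1 kcal/mol: the first counts as about the same as in the gas phase. The methyl group stays on C6 through the whole step. In toluene the conductor-like model lowers the barrier by 0.1 kcal/mol and SMD lowers it by 0.8 kcal/mol: the first counts as about the same as in the gas phase. The carbonyl group stays on C5 through the whole step. Acetonitrile and toluene leave the barrier about where the other does, 0.2 kcal/mol apart, both in the conductor-like model. By charge is meant the IAO charge. The labelled atoms are C6, S9 and O1 of the left-hand partner and C5 and C3 of the partner with the carbonyl group, and at them C6-C3 and O1-C5 form, and C6-S9 and C3-C5 each drop to a single bond. At the transition state the labelled atoms bear 0.40 e less charge, signs aside, than at the reactant end of the path. In every 100 steps computed alike whose labelled atoms bear over 0.10 e less charge, signs aside, at the transition state, acetonitrile in the conductor-like model lowers the barrier in 31, raises it in 33 and leaves it about the same in 36: this step belongs to the 36 with about the same barrier; in SMD acetonitrile lowers this step's barrier. B3LYP-D3(BJ)/def2-SVP puts this step's gas-phase barrier too low: on the same geometries ωB97M-V/def2-TZVP gives 21.0 kcal/mol.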